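One bond has to be made and one broken in `CC(=O)/[CH:3]=[CH:1]/[CH2:9][S@@:5](C)=[O:6]>>CC(=O)[C@@H:3]([CH:1]=[CH2:9])[O:6][S:5]C`: C3-O6 forms, joining the alkene carbon C3 to the sulfoxide oxygen O6, and C9-S5 breaks, detaching sulfur from the methylene carbon C9. The reactant is a chain with a ketone at one end and a sulfoxide at the other. An acetyl group sits on C3, which is joined by a trans double bond to C1; C1 bears the methylene carbon C9, and S5, a stereocentre, carries a methyl group and O6. C3, C1, C9, S5 and O6 form a ring of five atoms at the transition state. In the same step, C3-C1 drops to a single bond, C1-C9 rises to a double bond and S5-O6 drops to a single bond. The product is a sulfenate ester: C3, now a stereocentre, bears O6 and a vinyl group, and O6 links it to S5. A card (a summary in numbers, counted over reactions of one class) of this reaction's class rests on 32 reactions that we have computed ourselves; each is, as drawn, a [2,3]-sigmatropic rearrangement of an allylic sulfoxide or selenoxide (the Mislow-Evans type); all of them start from allyl methyl sulfoxide, an allyl methyl sulfoxide with a group on the middle carbon, an (E) group on the far end carbon or two methyl groups on the far end carbon of the allyl part, or a sulfoxide with an unsubstituted allyl group and a carbon group other than methyl on sulfur; in all they have 6 to 11 non-hydrogen atoms. All energies here are electronic, at ωB97M-V/def2-TZVP//B3LYP-D3(BJ)/def2-SVP in the gas phase, and a barrier is measured from the minimum at the reactant end of the path. The card's median barrier is 25.6 kcal/mol, and eight of ten of its barriers lie between 23.8 kcal/mol and 28.6 kcal/mol. Estimating each member by the median of all the others gives a mean absolute error of 1.6 kcal/mol, and 75% of the members come out within two kcal/mol. The card's estimate for this reaction, made without it, comes to 25.6 kcal/mol. This reaction's own calculation finds a barrier of 25.9 kcal/mol. The range of eight in ten of the card's barriers has this one inside it. Estimate and calculation lie 0.3 kcal/mol apart, the estimate too low; on the mean the card errs by 1.6 kcal/mol, so this miss is the smaller. At the saddle point, in eight of ten of the card's reactions C3-O6 measures between 2.02 Å and 2.12 Å; the card's estimate is 2.07 Å, the calculated length 2.04 Å; in eight of ten of the card's reactions C9-S5 measures between 2.42 Å and 2.54 Å; the card's estimate is 2.48 Å, the calculated length 2.63 Å.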